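Take the bonds that have to be made and broken, and read them off the reaction as drawn, `C[N:2]([C:7](c1cccc(Cl)c1)=[O:3])[SiH:1](C)C>>C/[N:2]=[C:7](\c1cccc(Cl)c1)[O:3][SiH:1](C)C`: Si1-O3 has to form and Si1-N2 has to break. The step drawn here, read from left to right, is a 1,3-shift of a silyl group from nitrogen to oxygen.

What are you looking at on the left? An amide, with C7 as its carbonyl carbon. C7 carries a double bond to O3, a single bond to N2 and a phenyl ring with a chlorine at the meta position. N2 has three neighbours: C7, a methyl group and Si1. What does Si1 carry besides N2? Two methyl groups and one hydrogen, and all three stay on it in the structure on the right. O3 has C7 as its one neighbour on the left. Both molecules are neutral as drawn, with no formal charge on any atom, and one molecule goes in and one comes out.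

Now count along the chain from Si1 to O3. You pass N2 and C7, which makes three bonds: Si1-N2, N2-C7 and C7-O3. Each of the three changes in this step. What becomes of the two inside the chain? N2-C7 rises to a double bond, and C7-O3 drops to a single bond. The chlorophenyl ring carries no reacting atom, and no bond in it changes.

What is new on the right? A silyl imidate: Si1 now stands on O3, N2 bears its methyl group and the double bond to C7, and C7 bears the ring, N2 and O3.

Both barriers are electronic energies in the gas phase, counted from the reactant at its lowest located minimum, on geometries from B3LYP-D3(BJ)/def2-SVP. The barrier of this step: 14.4 kcal/mol at B3LYP-D3(BJ)/def2-SVP; 12.9 kcal/mol at ωB97M-V/def2-TZVP; the move, -1.5 kcal/mol. Its class, 92 steps computed alike, has a median of -2.1 kcal/mol for that change, with eight of ten from -3.6 kcal/mol to -1.5 kcal/mol: this step lies at the upper edge of that span. Add the class's median to a barrier at B3LYP-D3(BJ)/def2-SVP: in eight of ten or more of these steps the sum lay within 1.5 kcal/mol of the barrier at ωB97M-V/def2-TZVP; on a next step of the class allow for as much. For this step the sum is 12.3 kcal/mol and the barrier at ωB97M-V/def2-TZVP 12.9 kcal/mol: 0.6 kcal/mol apart, within the allowance; with nothing added the two barriers lie 1.5 kcal/mol apart; this step is itself among the 92 steps counted.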